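`[CH:8]#[N+:9][NH-:6].COB(OC)/[CH:7]=[CH:2]/C`

A boron atom with two methoxy groups sits on C7 and a methyl group sits on C2 in the step `[CH:8]#[N+:9][NH-:6].COB(OC)/[CH:7]=[CH:2]/C>>COB(OC)[C@@H:7]1[CH:8]=[N:9][NH:6][C@H:2]1C`. The step drawn here, read from left to right, is a 1,3-dipolar cycloaddition of a nitrile imine to an alkene. The nitrile imine `[CH:8]#[N+:9][NH-:6]` is an open chain of three heavy atoms: C8 bears one hydrogen and is triply bonded to N9, N9 carries the formal positive charge, and N6, bonded to N9, bears one hydrogen and the formal negative charge. The alkene `C/[CH:2]=[CH:7]/B(OC)OC` has C7 and C2 joined by a double bond, each with one hydrogen, and the boron group and the methyl group are drawn trans across it. The product `COB(OC)[C@@H:7]1[CH:8]=[N:9][NH:6][C@H:2]1C` is a single molecule without formal charges, built on a five-membered ring of C7, C8, N9, N6 and C2. Two bonds are new on the product side: C8-C7 forms between the terminal carbon of the nitrile imine and the boron-bearing alkene carbon, and N6-C2 forms between the nitrogen with the hydrogen and the methyl-bearing alkene carbon. C8-N9, triple in the reactant, is the one double bond of the ring, and C7-C2 drops to a single bond. No pair of atoms bonded on the left stands unbonded on the right. C7 and C2 are stereocentres in the product, each drawn with a defined configuration. Only the level of the energy changes: the geometries are those of B3LYP-D3(BJ)/def2-SVP; the comparison is of electronic energies in the gas phase; a reaction energy is the difference between the separate, relaxed molecules of the two sides. This step's reaction energy reads -60.4 kcal/mol at B3LYP-D3(BJ)/def2-SVP and -54.4 kcal/mol at B3LYP-D3(BJ)/def2-TZVP: a shift of +6.0 kcal/mol. Among the 323 steps counted for this class, shifts run from +5.8 kcal/mol to +9.1 kcal/mol in eight cases of ten, with a median of +6.8 kcal/mol; this step, one of those counted, lies inside that span. As to a further step of the class, the reaction energy at B3LYP-D3(BJ)/def2-TZVP is estimated as the one at B3LYP-D3(BJ)/def2-SVP plus 6.8 kcal/mol, allowing 2.3 kcal/mol, that span's farthest reach from its median; it is the shift's spread that the margin measures: how near either level comes to the true value is another matter. For this step the rule yields -60.4 kcal/mol plus 6.8 kcal/mol, that is -53.6 kcal/mol, against -54.4 kcal/mol at B3LYP-D3(BJ)/def2-TZVP; 0.8 kcal/mol apart, inside the margin. B3LYP-D3(BJ)/def2-TZVP puts this step's reaction energy too high: on the same geometries ωB97M-V/def2-TZVP gives -65.9 kcal/mol.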